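Take the groups on the reacting atoms as you read them off the drawing: `C[CH:5]=O.C=[C:1](C)[NH2:6]>>C=[C:1](C)[C:5](C)=O.[NH3:6]`. The steps classed with this one are steps that start from two molecules, taken from a public data set and computed anew; they share one pattern of bonds with it: a carbon-carbon bond forms, a hydrogen-nitrogen bond forms, a carbon-hydrogen bond breaks and a carbon-nitrogen bond breaks. The sorting looks at the changing bonds and at which of them share an atom, at nothing beyond in the molecules; the members hold up to 10 non-hydrogen atoms.

What sits at C5? This is the carbonyl carbon of an aldehyde, and it bears a methyl group, a double bond to oxygen and the hydrogen H5. And what sits at C1? The second molecule is an enamine, and C1 is its substituted alkene carbon: it bears a methyl group, a double bond to a methylene end and the amino nitrogen N6, which carries two hydrogens. Which bonds change between these two molecules? On the aldehyde, C5-H5 breaks. On the enamine, C1-N6 breaks. Where do the freed partners go? H5 ends up on the nitrogen, as N6-H5 forms, and the two carbons join, as C1-C5 forms. At the saddle point, C1, C5, N6 and H5 form a ring of four atoms. And what comes out? C5 is now the carbonyl carbon of a ketone, bonded to C1, and C1 bears that acyl group where the amino group stood. N6 departs with three hydrogens, as ammonia.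

Counted from the separated molecules: electronic energies, gas phase, geometries from B3LYP-D3(BJ)/def2-SVP throughout. 76.5 kcal/mol at B3LYP/def2-SVP, 70.8 kcal/mol at B3LYP-D3(BJ)/def2-SVP: this step's barrier moves by -5.7 kcal/mol between the two. The class's own record, 130 steps computed alike: a median move of -6.1 kcal/mol, eight of ten from -7.7 kcal/mol to -4.8 kcal/mol: this step lies inside that span. Take the barrier at B3LYP/def2-SVP of a next step computed alike and add the median of its class; the barrier at B3LYP-D3(BJ)/def2-SVP should lie within 1.6 kcal/mol of that: in the class itself that held for eight of ten or more of the steps. Left as it stands, this step's 76.5 kcal/mol at B3LYP/def2-SVP lies 5.7 kcal/mol from its barrier at B3LYP-D3(BJ)/def2-SVP; the sum with the median, 70.4 kcal/mol, is 0.4 kcal/mol off, within the allowance. This step is one of the 130 steps counted.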